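`CC(C)/[CH:2]=[S+:5]/[O-:8].C/[CH:7]=[CH:3]/C(F)(F)F`

Question: what barrier does the step below have under two kinds of calculation, and what allowance belongs to a next step of its class?

On the sulfine, an isopropyl group and one hydrogen sit on C2. C2 is double-bonded to S5, which carries a formal positive charge and a single bond to O8, and O8 carries a formal negative charge. On the alkene, C7 bears a methyl group and one hydrogen, C3 bears a trifluoromethyl group and one hydrogen, and the double bond between C7 and C3 has these two groups drawn trans. The reaction as drawn is `CC(C)/[CH:2]=[S+:5]/[O-:8].C/[CH:7]=[CH:3]/C(F)(F)F>>CC(C)[C@@H:2]1[S:5][O:8][C@H:3](C(F)(F)F)[C@H:7]1C`. As drawn, from left to right, this step is a 1,3-dipolar cycloaddition of a sulfine (a thiocarbonyl oxide) to an alkene.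

The labels pair the ends of the two molecules: C2, with its isopropyl group, goes with C7, the carbon that holds the methyl group, and O8 goes with C3, the carbon that holds the trifluoromethyl group. C2-C7 forms as a new bond, and O8-C3 forms as a new bond in the same step. C2-S5 drops to a single bond, and C7-C3 drops to a single bond. S5-O8 is drawn single on both sides of the arrow. The product is a saturated ring of five atoms, running C2, S5, O8, C3, C7, with sulfur and oxygen as neighbours and no formal charge on any atom. C2, C3 and C7 are stereocentres, each drawn with a defined configuration.

The geometries come from B3LYP-D3(BJ)/def2-SVP; the barriers, electronic energies in the gas phase, count from the separated molecules. 22.3 kcal/mol at M06-2X/def2-TZVP, 22.4 kcal/mol at ωB97M-V/def2-TZVP: this step's barrier moves by +0.1 kcal/mol between the two. The class's own record, 423 steps computed alike: a median move of +0.3 kcal/mol, eight of ten from -0.3 kcal/mol to +0.8 kcal/mol: this step lies inside that span. A small median move, +0.3 kcal/mol: on a next step of this class computed alike allow for 0.6 kcal/mol around the barrier at M06-2X/def2-TZVP with the median added: so near the sum came to the barrier at ωB97M-V/def2-TZVP in eight of ten or more of these steps. For this step the sum is 22.6 kcal/mol and the barrier at ωB97M-V/def2-TZVP 22.4 kcal/mol: 0.2 kcal/mol apart, within the allowance.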